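For the step `O=[C:5]=[NH:2].C=[CH:7][C:9](C)(N)[OH:6]>>C=[CH:7][C:5](=O)[NH2:2].C[C:9](N)=[O:6]`, which bonds change between which atoms, how far apart do its barriers lie in two kinds of calculation, and what is to be allowed for on a next step of the same class? In isocyanic acid, `[NH:2]=[C:5]=O`, the carbon C5 carries a doubly bonded oxygen and a doubly bonded nitrogen, N2, and N2 carries one hydrogen of its own. In the partner, `C=[CH:7][C:9](C)(N)[OH:6]`, the carbon C9 carries four groups: a hydroxyl group made of O6 and H6, an amino group, a methyl group and a vinyl group attached through C7. The steps of its class are taken from two public data sets and computed anew: those in which the same pattern of bonds between the same elements forms, breaks and changes in order.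

C7 is the inner carbon of the vinyl group. It bears one hydrogen and a double bond to a terminal methylene, and that double bond is drawn on both sides of the reaction. C9 bears no hydrogen, and neither does C5. The amino and methyl groups on C9 take no part in the bond changes, and neither does the oxygen on C5. Two bonds break: C9-C7 and O6-H6. Two bonds form: C5-C7, a new carbon-carbon bond, and N2-H6. C9-O6 rises to a double bond, and C5-N2 drops to a single bond. At the saddle point the reacting atoms C5, N2, H6, O6, C9 and C7 form a ring of six atoms. The two products are acrylamide, `C=[CH:7][C:5]([NH2:2])=O`, in which C5 now bears the vinyl group and N2 bears two hydrogens, and acetamide, `C[C:9](N)=[O:6]`, in which C9 now bears O6 as a carbonyl oxygen.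

Gas phase, electronic energies, barriers from the separated molecules; the geometries come from B3LYP-D3(BJ)/def2-SVP. +0.4 kcal/mol: by so much this step's barrier moves from M06-2X/def2-TZVP, 48.2 kcal/mol, to ωB97M-V/def2-TZVP, 48.6 kcal/mol. The 130 steps of its class computed alike show +0.6 kcal/mol in the median for that change, eight of ten between -0.6 kcal/mol and +1.4 kcal/mol: this step lies inside that span. The barrier at M06-2X/def2-TZVP with the class's median added came within 1.2 kcal/mol of the barrier at ωB97M-V/def2-TZVP in eight of ten or more of these steps: allow for as much on a next step of the class. For this step the sum is 48.8 kcal/mol and the barrier at ωB97M-V/def2-TZVP 48.6 kcal/mol: 0.2 kcal/mol apart, within the allowance; with nothing added the two barriers lie 0.4 kcal/mol apart; this step is one of the 130 steps counted.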